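`CC(=O)/[C:5](C)=[C:3](/[NH2:4])[CH3:6]`

An amino group, with nitrogen N4, and a methyl group, with carbon C6, sit on C3, while an acetyl group and a second methyl group sit on C5, the other end of the C5-C3 double bond: `CC(=O)/[C:5](C)=[C:3](/[NH2:4])[CH3:6]>>CC(=O)[C:5](C)([C-:3]=[NH2+:4])[CH3:6]`. The class of this step gathers steps that start from one molecule, drawn from a public data set and recomputed at one level, in each of which, as here, a carbon-carbon bond forms, a carbon-carbon bond breaks, a carbon-nitrogen single bond becomes a double bond and a carbon-carbon double bond becomes a single bond. For the class it counts which bonds change and which of them share an atom, nothing else in the molecule; no member has more than 10 non-hydrogen atoms. The reactant is an open-chain enaminone that carries no formal charges. The carbonyl carbon of the acetyl group is bonded directly to C5 and N4 is bonded directly to C3, which places the carbonyl group and the amino group at opposite ends of the C5-C3 double bond. The migrating group is the methyl group of C6: the C6-C3 bond breaks and the C6-C5 bond forms, a shift of that group between two neighbouring carbons. In the same step, C5-C3 drops to a single bond and C3-N4 rises to a double bond. At the saddle point, C6, C5 and C3 form a ring of three atoms, and N4 lies outside it. The new C6-C5 bond makes C5 of the product a quaternary carbon bearing the acetyl group, two methyl groups and C3. C3 is now bonded to C5 and N4 alone and carries a formal negative charge, while N4, doubly bonded to it, keeps two hydrogens and carries a formal positive charge. In this class one molecule passes through the saddle point; its barriers here are measured from the minimum at the reactant end of the path, at B3LYP-D3(BJ)/def2-SVP, on that level's own geometries and harmonic frequencies, the gas ideal at 1 atm, 298.15 K. A Gibbs free energy of activation adds to the electronic barrier the changes in zero-point energy, thermal enthalpy and, times minus the temperature, entropy. For this step the calculation gives 78.1 kcal/mol in electronic energy and 76.8 kcal/mol in free energy: its correction is -1.3 kcal/mol. Over 110 counted steps of the class: a median correction of -1.6 kcal/mol, -2.5 kcal/mol to -0.8 kcal/mol for four in five; this step's correction lies inside that range. On a further step of the class take 1.6 kcal/mol off the electronic barrier and keep a margin of 0.9 kcal/mol: that held in at least four of five counted steps. Applied here the rule yields 76.5 kcal/mol, the calculation 76.8 kcal/mol; that leaves 0.3 kcal/mol, which is inside the margin.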